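The bond to be made in `COC[C:3]([C-:9](C(F)(F)F)[N+:1](C)=[CH2:6])=[O:7]>>COC[C:3]1=[C:9](C(F)(F)F)[N:1](C)[CH2:6][O:7]1` is C6-O7, and no bond has to be broken. As drawn, N1-C6 drops to a single bond, C3-O7 drops to a single bond, and C9-C3 rises to a double bond.

As drawn, from left to right, this step is a ring closure of an acyl azomethine ylide to a 4-oxazoline.

Read the reactant atom by atom. C9 carries the formal negative charge and is bonded to the trifluoromethyl group, to N1 and to C3. N1 carries the formal positive charge, bears a methyl group and is joined to the methylene end C6. C3 holds the carbonyl oxygen O7 and a methoxymethyl group. The chain of atoms between the reacting ends runs from C6 through N1, C9 and C3 to O7, and the new bond joins the two ends of that chain. One molecule goes in and one comes out, with the same atoms on both sides.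

The drawn product holds a ring of five atoms and bears no formal charge. In it, N1 is neutral, C6 is a methylene group between N1 and O7, and C3 and C9 are the two carbons of the ring double bond, with the methoxymethyl group on C3 and the trifluoromethyl group on C9.

The drawings leave open the height of the barrier and the place of the transition state along the path. What follows is electronic energy at B3LYP-D3(BJ)/def2-SVP in the gas phase, with each barrier counted from the minimum at the reactant end of the path, wherever nothing else is named. Charges are IAO charges and bond orders are Wiberg bond orders in the IAO basis.

The bond to watch along the path is C6-O7, which closes the ring. Once 3% of the stretch of the path in which the bonds change lies behind, the electronic energy at B3LYP-D3(BJ)/def2-SVP in the gas phase has come to 2.8 kcal/mol above the minimum at the reactant end of the path; C6-O7 measures 2.42 Å (bond order 0.16).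

Where does the transition state lie? The transition state lies at 45% of the stretch of the path in which the bonds change.

How high is that saddle point? The path carries a 4.8 kcal/mol barrier in electronic energy above the minimum at the reactant end of the path at B3LYP-D3(BJ)/def2-SVP in the gas phase, and the calculation sets beside it a 2.4 kcal/mol barrier in electronic energy above the minimum at the reactant end of the path at ωB97M-V/def2-TZVP//B3LYP-D3(BJ)/def2-SVP in the gas phase.

How far has the bond change come at that point? Judged by how far the bond change has come at the transition state, 31% (under 40% early, over 60% late), the transition state is early; the per cent of the stretch says where it lies on the way, which is another measure.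

Where does C6-O7 reach the midpoint of its change? C6-O7 reaches half of its change at 62% of the stretch of the path in which the bonds change. The path has a single stage.

Then the pair to read is once more C6 and O7. Once 97% of the stretch of the path in which the bonds change lies behind, the electronic energy at B3LYP-D3(BJ)/def2-SVP in the gas phase has come to 6.3 kcal/mol below the minimum at the reactant end of the path; C6-O7 measures 1.52 Å (bond order 0.85). At 97% of that stretch the path is not yet at its end: the energy there lies 2.3 kcal/mol above the minimum at the product end of the path. Between the two minima the calculation gives a reaction energy that comes to -8.6 kcal/mol in electronic energy between the minima at the two ends of the path at B3LYP-D3(BJ)/def2-SVP in the gas phase. This step's reaction energy is better taken from ωB97M-V/def2-TZVP, which on the same geometries gives -15.6 kcal/mol.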